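`CC[C:1](C)=[N+:6]=[N-:5].c1ccc(C[C:4]#[CH:3])nc1`

Let me look at the drawing. C1 is the diazo carbon, and it carries a methyl group and an ethyl group. N6 is the inner nitrogen, N5 the terminal one. C3 is the terminal alkyne carbon and bears a hydrogen. C4 is the inner alkyne carbon. It carries a methylene group, and that methylene joins a pyridine ring at the carbon next to the ring nitrogen.

I write the step out: `CC[C:1](C)=[N+:6]=[N-:5].c1ccc(C[C:4]#[CH:3])nc1>>CC[C@@:1]1(C)[N:6]=[N:5][CH:3]=[C:4]1Cc1ccccn1`. Two bonds form: C1-C4 and N5-C3. C1-N6 drops to a single bond, and C3-C4 drops to a double bond. C1, N6, N5, C3 and C4 make up a five-membered ring in the product, and C1 is now quaternary.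

The step drawn here, read from left to right, is a 1,3-dipolar cycloaddition of a diazo compound to an alkyne.

How high would one expect the barrier to be from these structures? The forecaster reasoned that the two alkyl groups would make the diazo compound a somewhat better donor. It reasoned that the growing quaternary centre at C1 would cost some energy. The methylene should insulate the pyridine ring from the triple bond. The forecaster concluded that the unactivated alkyne would moderately raise the barrier.

And the reaction energy? The forecaster reasoned that a carbon-carbon pi bond and a carbon-nitrogen pi bond would give way to two new sigma bonds. That exchange should release energy. The quaternary centre should temper this somewhat.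

Now I need real energies, so I fix the convention: unless something else is named, an energy here is an electronic energy at ωB97M-V/def2-TZVP on geometries from B3LYP-D3(BJ)/def2-SVP in the gas phase and a barrier is counted from the separated molecules. For this step the calculation gives an 11.9 kcal/mol barrier at ωB97M-V/def2-TZVP//B3LYP-D3(BJ)/def2-SVP in the gas phase, in electronic energy, above the separated molecules. The blind forecast of 18.0 kcal/mol for the barrier in electronic energy above the separated molecules at ωB97M-V/def2-TZVP//B3LYP-D3(BJ)/def2-SVP in the gas phase was 6.1 kcal/mol too high.

I move the zero next. This time I get an 18.5 kcal/mol barrier at ωB97M-V/def2-TZVP//B3LYP-D3(BJ)/def2-SVP in the gas phase, in electronic energy, above the complex of the two partners.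

I want the gap between the two zeros at the level of the geometries. Counted from the complex of the two partners the barrier in electronic energy at B3LYP-D3(BJ)/def2-SVP in the gas phase is 8.3 kcal/mol higher than counted from the separated molecules. Keep basis-set superposition in mind: with a double-zeta basis, partners that sit close use each other's basis functions, so the complex and the saddle point both come out a few kcal/mol too low relative to the separated molecules.

Now I keep the structures and swap the method. One set of structures, the saddle point and the minima on both sides as optimised at B3LYP-D3(BJ)/def2-SVP, gives a barrier in electronic energy above the separated molecules in the gas phase of 8.3 kcal/mol at B3LYP-D3(BJ)/def2-SVP, 11.2 kcal/mol at M06-2X/6-311+G(d,p), 13.9 kcal/mol at M06-2X/def2-TZVP, 13.7 kcal/mol at ωB97X-D/def2-TZVP and 11.9 kcal/mol at ωB97M-V/def2-TZVP.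

I take the shifts one at a time. Set against B3LYP-D3(BJ)/def2-SVP, M06-2X/6-311+G(d,p)//B3LYP-D3(BJ)/def2-SVP raises the barrier, counted from the separated molecules, by 2.9 kcal/mol; both barriers are in electronic energy in the gas phase. Next, set against B3LYP-D3(BJ)/def2-SVP, M06-2X/def2-TZVP//B3LYP-D3(BJ)/def2-SVP raises the barrier, counted from the separated molecules, by 5.6 kcal/mol; both barriers are in electronic energy in the gas phase. Last, set against B3LYP-D3(BJ)/def2-SVP, ωB97X-D/def2-TZVP//B3LYP-D3(BJ)/def2-SVP raises the barrier, counted from the separated molecules, by 5.4 kcal/mol; both barriers are in electronic energy in the gas phase.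

That leaves where the step leads. The path has a -54.6 kcal/mol reaction energy at ωB97M-V/def2-TZVP//B3LYP-D3(BJ)/def2-SVP in the gas phase, in electronic energy, between the minima at the two ends of the path. It also has a -50.3 kcal/mol reaction energy at B3LYP-D3(BJ)/def2-SVP in the gas phase, in electronic energy, between the minima at the two ends of the path. The step has a -61.2 kcal/mol reaction energy at ωB97M-V/def2-TZVP//B3LYP-D3(BJ)/def2-SVP in the gas phase, in electronic energy, between the separate, relaxed molecules of the two sides. The blind forecast of -52.0 kcal/mol for the reaction energy in electronic energy between the separate, relaxed molecules of the two sides at ωB97M-V/def2-TZVP//B3LYP-D3(BJ)/def2-SVP in the gas phase was 9.2 kcal/mol too high.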